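The bonds to make and break can be read straight off `CC/[CH:5]=[N+:8](/C)[O-:3].CC(=O)[C:1](C)=[CH2:9]>>CC[C@@H:5]1[N:8](C)[O:3][CH2:9][C@@:1]1(C)C(C)=O`. Two new bonds have to be made, C5-C1 and O3-C9. Nothing comes apart outright; C5-N8 drops to a single bond, and C1-C9 drops to a single bond. C5 carries the ethyl group, N8 carries a methyl group and O3, C1 carries a methyl group and the acetyl group, and C9 is the methylene end of the alkene. In `CC[C@@H:5]1[N:8](C)[O:3][CH2:9][C@@:1]1(C)C(C)=O`, the atoms C5, N8, O3, C9 and C1 make a five-membered ring.

The step drawn here, read from left to right, is a 1,3-dipolar cycloaddition of a nitrone to an alkene.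

The saddle point and the minima on both sides were optimised at B3LYP-D3(BJ)/def2-SVP, and every other level here is a single point on those structures. That saddle point is endo, with the acetyl carbonyl group s-cis to the reacting C1-C9 double bond, and its reacting atoms form a ring of five atoms. How high is the barrier at this saddle point? How far does that number differ from one level to the next? I want the shifts before I quote any barrier.

What follows is electronic energy at B3LYP-D3(BJ)/def2-SVP in the gas phase, with each barrier counted from the separated molecules, wherever nothing else is named. Take the correction term of the geometry's own level to begin with: at B3LYP-D3(BJ)/def2-SVP, in electronic energy, the D3(BJ) dispersion term lowers the barrier, counted from the separated molecules, by 10.0 kcal/mol. Next, a change of basis set: going from B3LYP-D3(BJ)/def2-SVP to B3LYP-D3(BJ)/def2-TZVP//B3LYP-D3(BJ)/def2-SVP, in electronic energy in the gas phase, raises the barrier, counted from the separated molecules, by 6.3 kcal/mol. A change of functional on the original basis set is the next case: going from B3LYP-D3(BJ)/def2-SVP to ωB97X-D/def2-SVP//B3LYP-D3(BJ)/def2-SVP, in electronic energy in the gas phase, raises the barrier, counted from the separated molecules, by 1.7 kcal/mol. That functional also comes with the other basis set: going from B3LYP-D3(BJ)/def2-SVP to ωB97X-D/def2-TZVP//B3LYP-D3(BJ)/def2-SVP, in electronic energy in the gas phase, raises the barrier, counted from the separated molecules, by 7.5 kcal/mol. The final case is a third functional: going from B3LYP-D3(BJ)/def2-SVP to M06-2X/def2-TZVP//B3LYP-D3(BJ)/def2-SVP, in electronic energy in the gas phase, raises the barrier, counted from the separated molecules, by 5.9 kcal/mol.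

Now the barriers themselves, in the same order. The calculation opens with a barrier that comes to 6.8 kcal/mol in electronic energy above the separated molecules at B3LYP-D3(BJ)/def2-SVP in the gas phase. The saddle point then carries a barrier that comes to 16.8 kcal/mol in electronic energy above the separated molecules at B3LYP/def2-SVP//B3LYP-D3(BJ)/def2-SVP in the gas phase. Next in line is a barrier that comes to 13.1 kcal/mol in electronic energy above the separated molecules at B3LYP-D3(BJ)/def2-TZVP//B3LYP-D3(BJ)/def2-SVP in the gas phase. After that stands a barrier that comes to 8.5 kcal/mol in electronic energy above the separated molecules at ωB97X-D/def2-SVP//B3LYP-D3(BJ)/def2-SVP in the gas phase. The series continues with a barrier that comes to 14.3 kcal/mol in electronic energy above the separated molecules at ωB97X-D/def2-TZVP//B3LYP-D3(BJ)/def2-SVP in the gas phase. It closes with a barrier that comes to 12.7 kcal/mol in electronic energy above the separated molecules at M06-2X/def2-TZVP//B3LYP-D3(BJ)/def2-SVP in the gas phase.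

What about the two ends of the step, the separate partners and the finished ring? The calculation opens here with a reaction energy of -22.5 kcal/mol in electronic energy between the separate, relaxed molecules of the two sides at B3LYP-D3(BJ)/def2-SVP in the gas phase. Then comes a reaction energy of -12.5 kcal/mol in electronic energy between the separate, relaxed molecules of the two sides at B3LYP/def2-SVP//B3LYP-D3(BJ)/def2-SVP in the gas phase. Next in line is a reaction energy of -14.7 kcal/mol in electronic energy between the separate, relaxed molecules of the two sides at B3LYP-D3(BJ)/def2-TZVP//B3LYP-D3(BJ)/def2-SVP in the gas phase. After that stands a reaction energy of -29.9 kcal/mol in electronic energy between the separate, relaxed molecules of the two sides at ωB97X-D/def2-SVP//B3LYP-D3(BJ)/def2-SVP in the gas phase. The series continues with a reaction energy of -23.1 kcal/mol in electronic energy between the separate, relaxed molecules of the two sides at ωB97X-D/def2-TZVP//B3LYP-D3(BJ)/def2-SVP in the gas phase. It closes with a reaction energy of -25.0 kcal/mol in electronic energy between the separate, relaxed molecules of the two sides at M06-2X/def2-TZVP//B3LYP-D3(BJ)/def2-SVP in the gas phase.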